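`COC(=O)C[NH2+:9][BH3-:6].CC(C)[CH:3]=[O:5]>>COC(=O)C[NH:9][BH2:6].CC(C)[CH2:3][OH:5]`

`C1CC1[NH2+:9][BH3-:6].CC(C)[CH:3]=[O:5]>>C1CC1[NH:9][BH2:6].CC(C)[CH2:3][OH:5]`

Taken from left to right as drawn, the one reaction is a transfer of two hydrogens from an amine borane to a carbonyl group and so is the other.

Both members have the same aldehyde on the left-hand side, with an isopropyl group on the carbonyl carbon C3 and with O5 as the carbonyl oxygen, and the same alcohol on the right-hand side, in which C3 carries the former H6 and O5 carries the former H9. The other molecule on the left-hand side is an amine borane with a formal positive charge on N9 and a formal negative charge on B6; N9 holds H9 and a second hydrogen, and B6 holds H6 and two other hydrogens. On the right-hand side this molecule appears as an uncharged aminoborane, with one hydrogen on N9 and two on B6. The right-hand side has two bonds that the left-hand side lacks, H6-C3 and H9-O5; H9-N9 and B6-H6 are gone, and C3-O5 drops to a single bond. The changed group stands on N9, an atom whose bonds change, on both sides. In the (methoxycarbonyl)methyl member a methylene carbon is bonded to N9, and the ester group sits on that carbon. In the cyclopropyl member N9 is bonded directly to a carbon of a three-membered ring.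

The four reaction energies are electronic energies, computed for the gas phase; structures are not part of the comparison: reactants and products are those optimised at B3LYP-D3(BJ)/def2-SVP for both levels; a reaction energy is, for both members, the difference between the separate, relaxed molecules of the two sides, left-hand side subtracted from right-hand side; lower means more negative or less positive, and a lower member is named only where the two differ by more than 1.0 kcal/mol. The (methoxycarbonyl)methyl member has a reaction energy of -22.9 kcal/mol at M06-2X/def2-TZVP, the cyclopropyl member one of -24.2 kcal/mol, so that the cyclopropyl member lies 1.3 kcal/mol lower. At ωB97M-V/def2-TZVP the (methoxycarbonyl)methyl member shows a reaction energy of -20.6 kcal/mol, the cyclopropyl member one of -22.0 kcal/mol; the cyclopropyl member's reaction energy is the lower of the two, by 1.4 kcal/mol. The difference, the cyclopropyl member's reaction energy less the (methoxycarbonyl)methyl member's, is what a formal exchange would cost or give: the cyclopropyl member's reaction forwards together with the (methoxycarbonyl)methyl member's backwards. From M06-2X/def2-TZVP to ωB97M-V/def2-TZVP, +2.3 kcal/mol is the shift of the (methoxycarbonyl)methyl member's reaction energy and +2.2 kcal/mol that of the cyclopropyl member's; the difference between the two changes by 0.1 kcal/mol, from -1.3 kcal/mol to -1.4 kcal/mol. From 249 reactions of this class 271 pairs were formed and counted: the median sizes are 2.3 kcal/mol for the shift of a reaction energy and 0.1 kcal/mol for the change of a difference; in eight pairs out of ten the change stays at 0.3 kcal/mol or less; a lower member is named at M06-2X/def2-TZVP in 196 pairs; at ωB97M-V/def2-TZVP that member stays lower in 191, gives way in none, and the call is too close in 5; that count includes this pair. Looking ahead to the next pair of this class, no correction is applied: the difference at M06-2X/def2-TZVP is taken over at ωB97M-V/def2-TZVP, and eight times out of ten that misses by 0.3 kcal/mol or less; the lower member stays the lower in 191 of 196 pairs that can be ranked; single reaction energies are shifted at least twice as much, 2.3 kcal/mol against 0.1 kcal/mol in the median; the 0.3 kcal/mol reflects how the differences scatter, not how accurate either level is. This pair: a change of 0.1 kcal/mol in the difference, within the 0.3 kcal/mol that covers eight pairs in ten; the cyclopropyl member stays the lower member, at M06-2X/def2-TZVP and at ωB97M-V/def2-TZVP.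

How often such an estimate holds was counted on some computed cases of the class; for further cases it may hold less often.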